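Notes to self on the step `CO[c:2]1[cH:8][cH:5]o[cH:4]1.CC(=O)/[CH:3]=[CH:7]/Cl>>CO[C:2]1=[CH:8][C@@H:5]2O[C@H:4]1[C@H:7](Cl)[C@H:3]2C(C)=O`. Start with what sits where. In `CO[c:2]1[cH:8][cH:5]o[cH:4]1` the methoxy group is on C2. C4 and C5 are the two ring carbons bonded to the ring oxygen, and C8 stands between C2 and C5. So C4 has the methoxy-bearing carbon as its neighbour, while C5 has the unsubstituted C8. In `CC(=O)/[CH:3]=[CH:7]/Cl` the acetyl group is on C3 and the chlorine on C7, across the C3-C7 double bond from each other.

Reading the product `CO[C:2]1=[CH:8][C@@H:5]2O[C@H:4]1[C@H:7](Cl)[C@H:3]2C(C)=O`: C5-C3 forms and C4-C7 forms. The C3-C7 bond drops to a single bond, as do C5-C8 and C2-C4, and C8-C2 rises to a double bond. The chlorine-bearing carbon ends up joined to C4, next to the methoxy carbon, and the acetyl-bearing carbon is joined to C5. The ring oxygen becomes a bridge between C4 and C5 in the bicyclic product.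

At the saddle point the reacting atoms form a ring of six atoms; the arrangement is exo, and the acetyl carbonyl group is s-cis to the reacting C3-C7 double bond. The geometries were optimised at B3LYP-D3(BJ)/def2-SVP in the gas phase: the saddle point and the minima on both sides. All other levels are single points on those structures.

Questions for these notes: how high is the barrier at the geometry's own level, and how far does the number differ when the level is swapped? Convention for everything below: unless something else is named, an energy here is an electronic energy at B3LYP-D3(BJ)/def2-SVP in the gas phase, and a barrier is counted from the separated molecules.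

Shifts come before the absolute values, taken level by level. Without the dispersion term in the name, in electronic energy in the gas phase, the change from B3LYP-D3(BJ)/def2-SVP to B3LYP/def2-SVP//B3LYP-D3(BJ)/def2-SVP raises the barrier, counted from the separated molecules, by 10.0 kcal/mol. Keeping the method and swapping the basis set, in electronic energy in the gas phase, the change from B3LYP-D3(BJ)/def2-SVP to B3LYP-D3(BJ)/6-31G(d)//B3LYP-D3(BJ)/def2-SVP moves the barrier, counted from the separated molecules, by 0.6 kcal/mol, which counts as about the same. Next method in the list: in electronic energy in the gas phase, the change from B3LYP-D3(BJ)/def2-SVP to M06-2X/6-311+G(d,p)//B3LYP-D3(BJ)/def2-SVP raises the barrier, counted from the separated molecules, by 1.6 kcal/mol. With its other basis set, in electronic energy in the gas phase, the change from B3LYP-D3(BJ)/def2-SVP to M06-2X/def2-TZVP//B3LYP-D3(BJ)/def2-SVP raises the barrier, counted from the separated molecules, by 4.7 kcal/mol. For the remaining level, in electronic energy in the gas phase, the change from B3LYP-D3(BJ)/def2-SVP to ωB97X-D/6-311+G(d,p)//B3LYP-D3(BJ)/def2-SVP raises the barrier, counted from the separated molecules, by 4.3 kcal/mol.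

Now the barriers themselves, same order: on the geometries optimised at B3LYP-D3(BJ)/def2-SVP, the saddle point's and those of the minima on both sides, the barrier in electronic energy above the separated molecules in the gas phase comes to 11.9 kcal/mol at B3LYP-D3(BJ)/def2-SVP, 22.0 kcal/mol at B3LYP/def2-SVP, 11.3 kcal/mol at B3LYP-D3(BJ)/6-31G(d), 13.5 kcal/mol at M06-2X/6-311+G(d,p), 16.6 kcal/mol at M06-2X/def2-TZVP and 16.3 kcal/mol at ωB97X-D/6-311+G(d,p).

Reaction energies, kept apart from the barriers. The geometry's own level has a reaction energy of -14.7 kcal/mol in electronic energy between the separate, relaxed molecules of the two sides at B3LYP-D3(BJ)/def2-SVP in the gas phase. The single points then yield a reaction energy of -5.3 kcal/mol in electronic energy between the separate, relaxed molecules of the two sides at B3LYP/def2-SVP//B3LYP-D3(BJ)/def2-SVP in the gas phase. Next comes a reaction energy of -16.8 kcal/mol in electronic energy between the separate, relaxed molecules of the two sides at B3LYP-D3(BJ)/6-31G(d)//B3LYP-D3(BJ)/def2-SVP in the gas phase. After that I have a reaction energy of -19.2 kcal/mol in electronic energy between the separate, relaxed molecules of the two sides at M06-2X/6-311+G(d,p)//B3LYP-D3(BJ)/def2-SVP in the gas phase, and then a reaction energy of -15.4 kcal/mol in electronic energy between the separate, relaxed molecules of the two sides at M06-2X/def2-TZVP//B3LYP-D3(BJ)/def2-SVP in the gas phase. The list closes with a reaction energy of -19.3 kcal/mol in electronic energy between the separate, relaxed molecules of the two sides at ωB97X-D/6-311+G(d,p)//B3LYP-D3(BJ)/def2-SVP in the gas phase.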